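In the sulfine `CC(C)/[CH:4]=[S+:1]/[O-:5]`, the atoms that react run in the chain C4, S1, O5. C4 carries an isopropyl group and one hydrogen and is joined to S1 by a double bond; S1 bears a formal positive charge, and O5, attached to S1 alone, bears a formal negative charge. In the alkyne `COC(=O)OC[C:3]#[CH:8]`, C8 is the terminal carbon and carries one hydrogen, while C3, the inner carbon of the triple bond, carries a methylene group. That methylene group links through an oxygen atom to a methyl carbonate unit, and this unit sits on neither alkyne carbon directly. The reaction as drawn is `CC(C)/[CH:4]=[S+:1]/[O-:5].COC(=O)OC[C:3]#[CH:8]>>COC(=O)OC[C:3]1=[CH:8][C@H:4](C(C)C)[S:1][O:5]1`. As drawn, from left to right, this step is a 1,3-dipolar cycloaddition of a sulfine (a thiocarbonyl oxide) to an alkyne. Two bonds form, C4-C8 and O5-C3. The product `COC(=O)OC[C:3]1=[CH:8][C@H:4](C(C)C)[S:1][O:5]1` holds a five-membered ring. Around that ring run C3, C8, C4, S1 and O5, with O5 joined back onto C3. C4-S1 drops to a single bond, and C8-C3 is drawn as a double bond in the ring. C3 keeps its methylene arm, C8 its hydrogen and C4 its isopropyl group.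

What the structures leave open is the course of the path. In what follows, unless something else is named, an energy here is an electronic energy at B3LYP-D3(BJ)/def2-SVP in the gas phase, and a barrier is counted from the complex of the two partners; bond orders are Wiberg bond orders in the IAO basis. The two distances to read along the path are C4-C8 and O5-C3. In the calculation, 25% into the stretch of the path in which the bonds change, the electronic energy at B3LYP-D3(BJ)/def2-SVP in the gas phase stands at 13.2 kcal/mol above the complex of the two partners; C4-C8 is 2.28 Å long (bond order 0.22), O5-C3 is 2.37 Å long (0.15). Where does the transition state lie? The transition state lies at 36% of the stretch of the path in which the bonds change. Judged by how far the bond changes have come, the transition state is early. How high does the path stand there? The calculation gives a 14.5 kcal/mol barrier in electronic energy above the complex of the two partners at B3LYP-D3(BJ)/def2-SVP in the gas phase. A second computed value stands right beside it: a 22.3 kcal/mol barrier in electronic energy above the complex of the two partners at ωB97M-V/def2-TZVP//B3LYP-D3(BJ)/def2-SVP in the gas phase.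

Do C4-C8 and O5-C3 change together or one after the other? Along the path C4-C8 changes before O5-C3. The path has a single stage. Which of the two has come further at the transition state? At the transition state, C4-C8 is further along than O5-C3. At which point of the stretch is each bond half changed? C4-C8 is half changed at 43% of the stretch of the path in which the bonds change, and O5-C3 is half changed at 59% of that stretch.

C4-C8 and O5-C3 are the bonds to read once more. In the computed path, 51% into the stretch of the path in which the bonds change, the electronic energy at B3LYP-D3(BJ)/def2-SVP in the gas phase stands at 10.3 kcal/mol above the complex of the two partners; C4-C8 is 1.93 Å long (bond order 0.64), O5-C3 is 2.11 Å long (0.43). The point at 51% of that stretch is not the path's end: its energy stands 73.8 kcal/mol above the minimum at the product end of the path. The calculation gives a reaction energy of -63.5 kcal/mol in electronic energy between the minima at the two ends of the path at B3LYP-D3(BJ)/def2-SVP in the gas phase. A basis as small as def2-SVP describes oxidised sulfur poorly. On the same geometries the more reliable ωB97M-V/def2-TZVP gives this step a reaction energy of -52.7 kcal/mol.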